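In `O=[CH:5][NH:8]C[C:3](O)=[O:7]`, a formyl group sits on N8: its carbon C5 bears one hydrogen and a doubly bonded oxygen. N8 also bears one hydrogen and a methylene carbon. That methylene carbon leads on to C3, the carbon of a carboxylic acid group, which holds a hydroxyl group and the doubly bonded O7. The molecule is thus the formyl amide of glycine, with an amide nitrogen and an acid carbon separated by one methylene carbon. The step as drawn is `O=[CH:5][NH:8]C[C:3](O)=[O:7]>>O=[CH:5][O:7][C@:3]1(O)C[NH:8]1`. What is called its class here: steps of two public data sets, computed anew, whose bonds form, break and change in order between the same elements and in the same pattern as this one's.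

Two bonds form in this step and one breaks. N8-C3 forms, joining the amide nitrogen to the acid carbon across the methylene carbon. C5-O7 forms, and the formyl carbon thereby gains the oxygen that stood on C3. N8-C5 breaks, and the nitrogen parts from the formyl carbon. C3-O7 drops to a single bond. At the saddle point, the reacting atoms N8, C3, O7 and C5 form a ring of four atoms. The hydroxyl group on C3, the hydrogen on N8, and the hydrogen and doubly bonded oxygen on C5 stay in place throughout the step.

New in the product is a three-membered ring, an aziridine, made up of C3, N8 and the methylene carbon. C3, with three neighbours in the reactant, now has four: N8, the methylene carbon, the hydroxyl oxygen and O7. O7 now bridges C3 and C5, which makes the formyl group part of a formate ester on the ring carbon.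

Electronic energies in the gas phase, barriers from the minimum at the reactant end of the path; both levels on geometries from B3LYP-D3(BJ)/def2-SVP. The barrier of this step: 77.1 kcal/mol at B3LYP/def2-SVP; 76.7 kcal/mol at B3LYP-D3(BJ)/def2-SVP; the move, -0.4 kcal/mol. Its class, 96 steps computed alike, has a median of -0.3 kcal/mol for that change, with eight of ten from -1.0 kcal/mol to +0.2 kcal/mol: this step lies inside that span. A small median move, -0.3 kcal/mol: what counts on a next step of this class computed alike is the allowance, 0.7 kcal/mol around the barrier at B3LYP/def2-SVP with the median added: it held in eight of ten or more of these steps. On this step itself 77.1 kcal/mol with the median added gives 76.8 kcal/mol, 0.1 kcal/mol from the 76.7 kcal/mol at B3LYP-D3(BJ)/def2-SVP: within that allowance; taken as it is, the barrier at B3LYP/def2-SVP misses that at B3LYP-D3(BJ)/def2-SVP by 0.4 kcal/mol; this step is one of the 96 steps counted.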